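The bonds that have to be made and broken are read from the labelled atoms of `C[C@@]1(C(F)(F)F)C[C@:9]2(C)[N:2]=[CH:3][C@H:4]1[N:1]=[N:8]2>>C[C@@]1(C(F)(F)F)C[C:9](C)=[N:2][CH:3]=[CH:4]1.[N:1]#[N:8]`. The step drawn here, read from left to right, is a retro-Diels-Alder loss of dinitrogen from the bicyclic adduct of an azine and an alkene. Two bonds break, C9-N8 and N1-C4, and no bond forms between atoms that are unbonded in the reactant. That reactant is a bicycle with C9 and C4 at its bridgeheads, joined by three two-atom bridges: N8-N1, drawn as a nitrogen-nitrogen double bond; N2-C3, drawn as a carbon-nitrogen double bond; and a methylene carbon linked to a quaternary carbon. C9 carries a methyl group, the methylene carbon, N2 and N8. C4 carries a hydrogen, C3, N1 and the quaternary carbon, which bears a methyl group and a trifluoromethyl group. N1 and N8 leave as dinitrogen, with N8-N1 as its triple bond. The other product is a six-membered ring with N2 as its one nitrogen: C9-N2 rises to a double bond, C4-C3 rises to a double bond, and C3-N2 drops to a single bond.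

Counted from the reactant at its lowest located minimum: electronic energies, gas phase, geometries from B3LYP-D3(BJ)/def2-SVP throughout. Between B3LYP-D3(BJ)/def2-SVP and B3LYP-D3(BJ)/def2-TZVP this step's barrier moves by -1.4 kcal/mol: from 7.1 kcal/mol to 5.7 kcal/mol. That move has a median of -1.3 kcal/mol in its class (376 steps computed alike) and runs from -1.5 kcal/mol to -1.1 kcal/mol in eight of ten: this step lies inside that span. For a next step computed alike expect the barrier at B3LYP-D3(BJ)/def2-TZVP within 0.2 kcal/mol of its barrier at B3LYP-D3(BJ)/def2-SVP plus the class's median: it held in eight of ten or more of these steps. With nothing added this step's barriers at B3LYP-D3(BJ)/def2-SVP and at B3LYP-D3(BJ)/def2-TZVP lie 1.4 kcal/mol apart; once the median is added the distance is 0.1 kcal/mol (the sum: 5.8 kcal/mol): within the allowance. The 376 steps counted include this step.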